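The fluoro reaction is drawn as `F/[CH:2]=[CH:8]/[CH:6]=[CH2:4].O=C[C:9](Cl)=[CH2:5]>>O=C[C@@:9]1(Cl)[C@@H:2](F)[CH:8]=[CH:6][CH2:4][CH2:5]1`. Its diene `[CH2:4]=[CH:6]/[CH:8]=[CH:2]/F` carries a fluorine on C2, a terminal diene carbon, and its dienophile `[CH2:5]=[C:9](Cl)C=O` carries a chlorine and a formyl group on C9, while C5 is an unsubstituted methylene end. The methyl reaction, `C/[CH:2]=[CH:8]/[CH:6]=[CH2:4].O=C[C:9](Cl)=[CH2:5]>>C[C@@H:2]1[CH:8]=[CH:6][CH2:4][CH2:5][C@:9]1(Cl)C=O`, has a methyl group on C2 in place of the fluorine. Two bonds form, C4-C5 and C2-C9, and a ring of six atoms closes. In the product, C6-C8 rises to a double bond, while C4-C6, C2-C8 and C5-C9 drop to single bonds. The group that varies therefore sits on an atom that takes part in a new bond.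

The forecaster expected the methyl group to raise the occupied orbital of the diene and tighten its match with the empty orbital of the dienophile. Fluorine should lower the diene orbitals overall by its inductive pull, and the fluoro diene should then be less reactive than the methyl case. The forecaster reasoned that the smaller size of fluorine would recover some ground at the C2-C9 contact. The forecaster judged that the electronic effect of the methyl group would still outweigh this. The forecaster concluded that the methyl member would have the lower barrier and guessed a size for the gap.

Here the level is ωB97M-V/def2-TZVP//B3LYP-D3(BJ)/def2-SVP in the gas phase, energies are told in electronic energy and a barrier is measured from the separated molecules, save where something else is named. The blind forecast that the methyl member would have the lower barrier holds: the barrier in electronic energy above the separated molecules at ωB97M-V/def2-TZVP//B3LYP-D3(BJ)/def2-SVP in the gas phase for the methyl member, 13.9 kcal/mol, is lower than that for the fluoro member, 15.2 kcal/mol. As to the size of the gap, the blind forecast of 2.5 kcal/mol for the gap by which the methyl member would lie below the other, both barriers taken in electronic energy above the separated molecules at ωB97M-V/def2-TZVP//B3LYP-D3(BJ)/def2-SVP in the gas phase, came out 1.2 kcal/mol too large, which counts as a hit. In the calculation, the barrier in electronic energy above the separated molecules at ωB97M-V/def2-TZVP//B3LYP-D3(BJ)/def2-SVP in the gas phase of the fluoro member lies 1.3 kcal/mol above that of the methyl member.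

The transition states come next. By bond order is meant the Wiberg bond order in the IAO basis, at B3LYP-D3(BJ)/def2-SVP. The next bond to ask about is C2-C9, which ends on the carbon bearing the group that varies. Its partner, C4-C5, closes the other side of the ring. C2-C9 at the transition state of the methyl member, 2.72 Å, is longer than C4-C5, 2.01 Å, and C4-C5 is further along than C2-C9 at the transition state of the methyl member. Turning to the fluoro member, C4-C5 at the transition state of the fluoro member, 2.01 Å, is shorter than C2-C9, 2.71 Å, and at the transition state of the fluoro member, C2-C9 is less advanced than C4-C5. Across the pair, the two members are about the same in the C4-C5 distance, the C2-C9 distance, the share of its change in bond order that C4-C5 has made and the share of its change in bond order that C2-C9 has made, all at the transition state. On the position along the path, the transition state is early in both members.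

At the end of the step, the reaction energy in electronic energy between the separate, relaxed molecules of the two sides at ωB97M-V/def2-TZVP//B3LYP-D3(BJ)/def2-SVP in the gas phase for the fluoro member, -48.4 kcal/mol, is lower than that for the methyl member, -46.3 kcal/mol. Finally, the barrier in electronic energy above the separated molecules at B3LYP-D3(BJ)/def2-SVP in the gas phase for the fluoro member, 7.1 kcal/mol, is higher than that for the methyl member, 5.9 kcal/mol.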